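Bonds to make and break in `COC[C:10]1=[C:6](c2ccccc2)[O:2][C:9](=[O:4])[C:7]1=[O:1]>>COC[C:10]([C:6](c1ccccc1)=[O:2])=[C:7]=[O:1].[C-:9]#[O+:4]`: O2-C9 breaks and C9-C7 breaks, and no pair of atoms that starts apart ends up bonded. So this is a pure fragmentation, and everything else is bookkeeping of bond orders along the atoms that stay connected.

Reactant first, so I can redraw it from memory. The ring in `COC[C:10]1=[C:6](c2ccccc2)[O:2][C:9](=[O:4])[C:7]1=[O:1]` has five atoms, in the order C10, C6, O2, C9, C7, and back to C10. C10 carries the methoxymethyl group, C6 carries the phenyl group, and a double bond joins those two carbons. C7 is a ketone carbon bearing O1. C9 is the ring ester carbon, bearing O4 and bonded to O2, and C9 also sits directly on C7, so the ring holds two adjacent carbonyl groups.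

Both breaking bonds end at C9, which means C9 leaves the ring with O4 still attached. That departing piece is carbon monoxide, `[C-:9]#[O+:4]`, and C9-O4 rises to a triple bond. What stays behind is an open chain: O2 on C6, C6 on C10, C10 on C7, C7 on O1. O2 now has C6 as its one partner, and O2-C6 rises to a double bond, giving a benzoyl group. C10-C6 drops to a single bond. C7-C10 rises to a double bond. C7 is then double-bonded to both C10 and O1, which makes the chain a ketene, `COC[C:10](=[C:7]=[O:1])[C:6](=[O:2])c1ccccc1`, with the benzoyl and methoxymethyl groups both on C10.

How high is the pass that takes the ring to this pair of products?

No structure was relaxed in a solvent: each number there rests on single points at the gas-phase geometries and is set against the gas phase; energies are electronic, at B3LYP-D3(BJ)/def2-SVP, the barrier counted from the minimum at the reactant end of the path; 0.5 kcal/mol or less counts as about the same. For the loss of carbon monoxide the calculation finds a barrier of 33.7 kcal/mol in the gas phase. In acetonitrile the conductor-like model raises the barrier by 2.9 kcal/mol and SMD raises it by 4.0 kcal/mol. In toluene the conductor-like model raises the barrier by 1.6 kcal/mol and SMD raises it by 2.6 kcal/mol. Acetonitrile leaves the barrier 1.3 kcal/mol above where toluene leaves it, both in the conductor-like model. By charge is meant the IAO charge. The labelled atoms are the ring atoms C10, C6, O2, C9 and C7 as drawn, plus the carbonyl oxygens O1 and O4, and the bonds changing at them are O2-C9 and C9-C7, which break, O2-C6, C9-O4, C7-C10 and C10-C6, which change order, and C7-O1, which is drawn double on both sides and changes only in its computed order. At the transition state the labelled atoms bear about as much charge, signs aside, as at the reactant end of the path. In every 100 steps computed alike whose labelled atoms bear about as much charge, signs aside, at the transition state, acetonitrile in the conductor-like model lowers the barrier in 51, raises it in 16 and leaves it about the same in 33: this step belongs to the 16 with the higher barrier; in SMD acetonitrile raises this step's barrier.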